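`C[C:1](O)=[O:6].C=[C:9](C)[CH:3]=O`

What can be read off the drawn structures? Both reactions use the same enal, `C=[C:9](C)[CH:3]=O`, in which the formyl carbon C3 is bonded to the alkene carbon C9, and C9 also bears a methyl group. The other reactant is a carbonyl compound with a methyl group on the carbonyl carbon C1 and the carbonyl oxygen O6. In the hydroxy member that reactant is `C[C:1](O)=[O:6]`, in the hydrogen member `C[CH:1]=[O:6]`.

Where does the change sit? It sits on C1 itself, an atom that receives a new bond. Nothing else differs between the two reactions.

Which bonds change? C1-C9 forms, O6-C3 forms, and C9-C3 breaks. C1-O6 drops to a single bond. The reacting atoms C1, O6, C3 and C9 form a ring of four atoms at the transition state. The products are `C=[C:9](C)[C@:1](C)(O)[O:6][CH:3]=O` and `C=[C:9](C)[C@@H:1](C)[O:6][CH:3]=O`, each a formate ester with the alkenyl group on C1.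

What would one expect from the structures alone? The forecaster reasoned that the cost of the step would depend on how readily the carbonyl pi bond is given up and on how electrophilic C1 is. It thought that the hydroxy oxygen would donate a lone pair into the carbonyl group, and that this would make C1 a weaker electrophile. The forecaster argued that this delocalisation would have to be surrendered as C1 becomes tetrahedral. It also judged that four groups around C1 in the hydroxy product would be less comfortable than the arrangement in the secondary formate. The forecaster expected the hydrogen member to have the lower barrier, by a moderate margin.

For the energies, the level is B3LYP-D3/TZVP in the gas phase and the energies are given in electronic energy, unless something else is named; a barrier is counted from the separate reactants, each as the data set optimised it on its own. The energies are the RGD1 data set's own, at B3LYP-D3/TZVP; the set assigned each saddle point to its reaction with a trained classifier and reports no path followed from any of them at a DFT level; bond orders and charges are ours, at B3LYP-D3(BJ)/def2-SVP on the data set's geometries. On which member lies below the other: the blind forecast that the hydrogen member would have the lower barrier holds: the barrier in electronic energy at B3LYP-D3/TZVP in the gas phase (above the separate reactants, each as the data set optimised it on its own) for the hydrogen member, 61.9 kcal/mol, is lower than that for the hydroxy member, 66.5 kcal/mol. As to the size of the gap, the blind forecast of 4.0 kcal/mol for the gap by which the hydrogen member would lie below the other, both barriers taken in electronic energy at B3LYP-D3/TZVP in the gas phase (above the separate reactants, each as the data set optimised it on its own), came out 0.6 kcal/mol too small, which counts as a hit. In the calculation, the barrier in electronic energy at B3LYP-D3/TZVP in the gas phase (above the separate reactants, each as the data set optimised it on its own) of the hydroxy member lies 4.6 kcal/mol above that of the hydrogen member.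

Where does each step come out in energy? The computed values say that the reaction energy in electronic energy at B3LYP-D3/TZVP in the gas phase (between the molecules of the two sides, each as the data set optimised it on its own) for the hydroxy member, -4.7 kcal/mol, is higher than that for the hydrogen member, -18.4 kcal/mol.

How do the two saddle points look? For what follows, charges are IAO charges and bond orders are Wiberg bond orders in the IAO basis, at B3LYP-D3(BJ)/def2-SVP on the data set's geometries. On their position, the transition state is central in both members. The varied group stands on C1. The bond to ask about next is the new one to C9: C1-C9 at the transition state of the hydroxy member, 2.10 Å, is longer than C9-C1 at the transition state of the hydrogen member, 1.97 Å. For the other new bond, O6-C3 at the transition state of the hydroxy member, 1.62 Å, is shorter than C3-O6 at the transition state of the hydrogen member, 1.71 Å.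

How evenly do the bonds change? In the one reaction, C9-C1, C3-O6 and C9-C3 are about equally far along at the transition state of the hydrogen member. In the other, O6-C3 and C9-C3 are about equally far along at the transition state of the hydroxy member.

What charge sits on the reacting atoms? At the substituted carbon, the charge on C1 at the transition state of the hydroxy member, 0.52 e, is more positive than that at the transition state of the hydrogen member, 0.24 e. At its oxygen neighbour, the charge on O6 at the transition state of the hydroxy member, -0.43 e, is more positive than that at the transition state of the hydrogen member, -0.47 e. On the enal side, the charge on C9 at the transition state of the hydrogen member, -0.06 e, is more positive than that at the transition state of the hydroxy member, -0.10 e, and the charge on C3 at the transition state of the hydrogen member, 0.33 e, and that at the transition state of the hydroxy member, 0.33 e, are about the same.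

There remains the bond that breaks. For it the optimised structures show that C9-C3 at the transition state of the hydroxy member, 1.91 Å, is longer than that bond at the transition state of the hydrogen member, 1.83 Å.

Does that distance go along with the barrier here?

In this pair the lower barrier in electronic energy at B3LYP-D3/TZVP in the gas phase goes with the shorter C9-C3 distance at the transition state.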